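Notes to self on the step `C/[C:3](=[N:9]\O)[C:5](=[O:8])[NH2:7]>>C[C:3]([N:9](O)[NH2:7])=[C:5]=[O:8]`. Start from the drawing of `C/[C:3](=[N:9]\O)[C:5](=[O:8])[NH2:7]`. C3 carries a methyl group, is double-bonded to N9, and is single-bonded to the carbonyl carbon C5. N9 bears a hydroxyl group. C5 holds O8 as its carbonyl oxygen and the amino nitrogen N7. So N7 and N9 are separated by the two carbons C5 and C3.

In the product `C[C:3]([N:9](O)[NH2:7])=[C:5]=[O:8]` the amino group has left the carbonyl carbon and sits on the other nitrogen. N7-N9 forms. C5-N7 breaks. C3-N9 drops to a single bond, and C5-C3 rises to a double bond, which leaves C5 doubly bonded to both C3 and O8. N9 ends up with three substituents: C3, the hydroxyl group and N7.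

At the saddle point the reacting atoms form a ring of four atoms, namely C3, C5, N7 and N9. The saddle point and the minima on both sides of it were optimised at B3LYP-D3(BJ)/def2-SVP; every other level is a single point on those geometries.

Convention for what comes next: energies are given in electronic energy at B3LYP-D3(BJ)/def2-SVP in the gas phase, unless something else is named, and a barrier is counted from the minimum at the reactant end of the path.

Questions I want answered. How high is the climb for moving an amino group through such a ring? How much does that number move when the level changes? Does the dispersion term do anything to it?

Shifts go down here ahead of the absolute values. On the dispersion question, at B3LYP-D3(BJ)/def2-SVP, in electronic energy, the D3(BJ) dispersion term moves the barrier, counted from the minimum at the reactant end of the path, by 0.0 kcal/mol, which counts as about the same. Going on to the second level, in electronic energy in the gas phase, the change from B3LYP-D3(BJ)/def2-SVP to M06-2X/def2-TZVP//B3LYP-D3(BJ)/def2-SVP raises the barrier, counted from the minimum at the reactant end of the path, by 4.0 kcal/mol. For the third level, in electronic energy in the gas phase, the change from B3LYP-D3(BJ)/def2-SVP to ωB97M-V/def2-TZVP//B3LYP-D3(BJ)/def2-SVP raises the barrier, counted from the minimum at the reactant end of the path, by 1.9 kcal/mol.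

Now the barriers themselves, levels in that same order: the barrier in electronic energy above the minimum at the reactant end of the path in the gas phase, always with the saddle point and the minima on both sides as optimised at B3LYP-D3(BJ)/def2-SVP, comes to 84.0 kcal/mol at B3LYP-D3(BJ)/def2-SVP, 83.9 kcal/mol at B3LYP/def2-SVP, 88.0 kcal/mol at M06-2X/def2-TZVP and 85.9 kcal/mol at ωB97M-V/def2-TZVP.

How does the product end of the path compare with the reactant end? At the geometry's own level the computed result is a reaction energy in electronic energy between the minima at the two ends of the path at B3LYP-D3(BJ)/def2-SVP in the gas phase that comes to 60.4 kcal/mol. The single points then yield a reaction energy in electronic energy between the minima at the two ends of the path at B3LYP/def2-SVP//B3LYP-D3(BJ)/def2-SVP in the gas phase that comes to 60.4 kcal/mol. Next comes a reaction energy in electronic energy between the minima at the two ends of the path at M06-2X/def2-TZVP//B3LYP-D3(BJ)/def2-SVP in the gas phase that comes to 58.9 kcal/mol. The remaining entry for my notes is a reaction energy in electronic energy between the minima at the two ends of the path at ωB97M-V/def2-TZVP//B3LYP-D3(BJ)/def2-SVP in the gas phase that comes to 59.0 kcal/mol.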